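`C[C:2](C)=[S+:9][O-:5].c1ccc([C:1]#[CH:3])nc1`

Two methyl groups sit on C2 of `C[C:2](C)=[S+:9][O-:5]`, and C2 is doubly bonded to S9, which bears O5. The formal positive charge stands on S9 and the formal negative charge on O5. The three atoms C2, S9 and O5 form a chain, and its two ends, C2 and O5, are the atoms that take up new bonds. In `c1ccc([C:1]#[CH:3])nc1` a triple bond joins C1 to C3. C1 carries the pyridine ring, attached at the ring carbon beside the ring nitrogen, and C3 carries a hydrogen. C1 is the substituted carbon of the alkyne, and C3 is its terminal carbon.

Each end of the chain can bond to either alkyne carbon, and the two pairings make a fork. On the substituted carbon at carbon path, `C[C:2](C)=[S+:9][O-:5].c1ccc([C:1]#[CH:3])nc1>>C[C:2]1(C)[S:9][O:5][CH:3]=[C:1]1c1ccccn1`, the new bonds are C2-C1 and O5-C3: the substituted carbon bonds to the carbon with the methyl groups, and the terminal carbon bonds to oxygen. On the substituted carbon at oxygen path, `C[C:2](C)=[S+:9][O-:5].c1ccc([C:1]#[CH:3])nc1>>C[C:2]1(C)[S:9][O:5][C:1](c2ccccn2)=[CH:3]1`, the new bonds are C2-C3 and O5-C1, the same pairing turned round. Both paths close a five-membered ring of C2, S9, O5, C3 and C1. On both, C2-S9 drops to a single bond and C1-C3 drops to a double bond. The difference lies in where the pyridine ring ends up: in `C[C:2]1(C)[S:9][O:5][CH:3]=[C:1]1c1ccccn1`, C1 with its pyridine ring stands beside C2, and in `C[C:2]1(C)[CH:3]=[C:1](c2ccccn2)[O:5][S:9]1` it stands beside O5.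

Three questions are open. How far has each new bond come at each transition state? How high is each barrier? And where do the charges on the reacting atoms differ between the two transition states?

The bond orders are of Wiberg's kind, in the IAO basis and the charges are IAO charges, at B3LYP-D3(BJ)/def2-SVP. On the substituted carbon at carbon path, the reacting atoms form a ring of five atoms at the transition state. In that structure, C2-C1 has covered 24% of the way to its product bond order at the transition state of the substituted carbon at carbon path, and O5-C3 has covered 39% of the way to its product bond order. The substituted carbon at oxygen path also has a ring of five reacting atoms at its transition state. In the optimised structure, C2-C3 has covered 41% of the way to its product bond order at the transition state of the substituted carbon at oxygen path, and O5-C1 has covered 18% of the way to its product bond order. Setting the two new bonds of this path against each other, C2-C3 is further along than O5-C1 at the transition state of the substituted carbon at oxygen path. As for the place of the saddle points along the paths, the transition state is early in both paths.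

As for the heights of these two saddle points, the level is ωB97M-V/def2-TZVP//B3LYP-D3(BJ)/def2-SVP in the gas phase and the energies are given in electronic energy, unless something else is named; a barrier is counted from the separated molecules. Both paths share one pair of starting molecules, and in the calculation going from the substituted carbon at oxygen path to the substituted carbon at carbon path lowers the barrier in electronic energy above the separated molecules at ωB97M-V/def2-TZVP//B3LYP-D3(BJ)/def2-SVP in the gas phase by 2.0 kcal/mol, from 23.0 kcal/mol to 21.0 kcal/mol. The substituted carbon at carbon path is favoured over the substituted carbon at oxygen path, of the paths computed. The same two saddle points have a second pair of barriers: the barrier in electronic energy above the separated molecules at B3LYP-D3(BJ)/def2-SVP in the gas phase on the substituted carbon at oxygen path, 12.7 kcal/mol, is higher than that on the substituted carbon at carbon path, 9.2 kcal/mol. At the far side of the two paths stand the two ring products, and for these the reaction energy in electronic energy between the separate, relaxed molecules of the two sides at ωB97M-V/def2-TZVP//B3LYP-D3(BJ)/def2-SVP in the gas phase on the substituted carbon at carbon path, -50.2 kcal/mol, is higher than that on the substituted carbon at oxygen path, -51.9 kcal/mol.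

Now the charges at the two transition states, atom by atom. The account starts at the carbon with the two methyl groups. The charge on C2 at the transition state of the substituted carbon at oxygen path, -0.09 e, and that at the transition state of the substituted carbon at carbon path, -0.07 e, are about the same. The alkyne carbons come next. They carry -0.11 e on C1 at the transition state of the substituted carbon at carbon path and -0.08 e on C3. On the rival path the same two atoms carry 0.04 e on C1 at the transition state of the substituted carbon at oxygen path and -0.22 e on C3. That leaves the oxygen, the atom that takes up a new bond to carbon on either path. The charge on O5 at the transition state of the substituted carbon at carbon path, -0.65 e, is more positive than that at the transition state of the substituted carbon at oxygen path, -0.73 e. Does the charge on O5 go along with the barrier here? In this pair the lower barrier in electronic energy above the separated molecules at ωB97M-V/def2-TZVP//B3LYP-D3(BJ)/def2-SVP in the gas phase goes with the less negative charge on O5 at the transition state.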